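`C[SiH:9](C)[C@H:3]1[CH:6]=[CH:1][CH:8]=[C:7]1[N+](=O)[O-]`

Take the two groups on this ring: a dimethylsilyl group on C3 and a nitro group on the neighbouring carbon C7, in the reaction `C[SiH:9](C)[C@H:3]1[CH:6]=[CH:1][CH:8]=[C:7]1[N+](=O)[O-]>>C[SiH:9](C)[C@@:7]1([N+](=O)[O-])[CH:3]=[CH:6][CH:1]=[CH:8]1`.

What do you see on the left of the arrow? The ring has five carbons and two double bonds. C3 is the saturated ring carbon: it carries a hydrogen, the silicon Si9 and its two ring neighbours, C6 and C7. C7 has no hydrogen. It carries the nitro group and stands in a double bond to C8, while the other double bond joins C6 and C1.

Now the right of the arrow. What has changed? Silicon stands on C7, and C7 carries both the silyl group and the nitro group. You can see that C7 is the saturated ring carbon here, while C3 keeps its hydrogen and has a double bond to C6. The other double bond joins C1 and C8. Does the atom count change? No: the two sides are isomers, and each of C3, C6, C1 and C8 carries one hydrogen in the product.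

Which bonds have to change to get from left to right? Si9-C7 forms and Si9-C3 breaks, so the silyl group passes from C3 to the adjacent C7. It takes its own hydrogen and its two methyl groups along. The nitro group stays on C7 on both sides, and none of its bonds changes as drawn. The ring's double bonds have to change places as well, and you can trace that by walking round the ring from C3 to C6, C1, C8 and C7.

How high is the barrier to this silyl transfer?

Energies are electronic, at B3LYP-D3(BJ)/def2-SVP; the barrier is counted from the minimum at the reactant end of the path; each number in a solvent rests on single points at the gas-phase geometries and is set against the gas phase; 0.5 kcal/mol or less counts as about the same.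

For this step the calculation finds a barrier of 15.3 kcal/mol in the gas phase.

In the conductor-like model acetonitrile raises the barrier by 0.3 kcal/mol and toluene raises it by 0.1 kcal/mol: both count as about the same as in the gas phase.

In SMD acetonitrile raises the barrier by 0.3 kcal/mol and toluene raises it by 0.2 kcal/mol: both count as about the same as in the gas phase.

Which of the two continuum models is used, the conductor-like one or SMD, moves the barrier by no more than 0.5 kcal/mol for either solvent.

The charges are IAO charges.

The labelled atoms as drawn are the silicon Si9 and the ring carbons C3, C6, C1, C8 and C7, and at them Si9-C7 forms, Si9-C3 breaks, C3-C6 rises to a double bond, C8-C1 rises to a double bond, C7-C8 drops to a single bond and C1-C6 drops to a single bond.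

The labelled atoms bear about as much charge, whatever its sign, at the transition state as at the reactant end of the path.

Take 100 steps computed alike whose labelled atoms bear about as much charge, signs aside, at the transition state: acetonitrile in the conductor-like model lowers the barrier in 48 of them, leaves it about the same in 35 and raises it in 17; this step is among the 35 with about the same barrier; in SMD acetonitrile leaves this step's barrier about the same.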